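The case opens with the structures as drawn and the groups on the reacting atoms: `C/[N+:6]([CH2-:4])=[CH:5]\C#N.COC[N:8]=[CH2:9]>>COC[N:8]1[C@H:5](C#N)[N:6](C)[CH2:4][CH2:9]1`. Partner A is `[CH2-:4]/[N+:6](C)=[CH:5]/C#N`, which bears C4, C5 and N6, and partner B is `[CH2:9]=[N:8]COC`, which bears N8 and C9. In partner A, C5 carries the cyano group and one hydrogen, C4 is a methylene end, and N6, the atom between them, carries a methyl group. In partner B, N8 carries the methoxymethyl group and C9 is a methylene end.

As drawn, from left to right, this step is a 1,3-dipolar cycloaddition of an azomethine ylide to an imine.

C5-N8 and C4-C9 form, and C5-N6 and N8-C9 each drop to a single bond. The product as drawn holds a five-membered ring, in which the carbon with the cyano group stands between the two nitrogens. How far has each new bond come at the saddle point? Does anything stop along the way? Which partner gives electrons? The drawing leaves these questions open, and each needs its own evidence.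

Distance comes up for inspection now. The optimised structure of the transition state has 2.47 Å for C5-N8 and 2.18 Å for C4-C9 at the transition state. Against these stand C5-N8 at 1.48 Å at the product end of the path and C4-C9 at 1.55 Å. A distance alone leaves open how much bonding is present. By bond order is meant the Wiberg bond order in the IAO basis, by charge the IAO charge, at B3LYP-D3(BJ)/def2-SVP. The bond order of C4-C9 at the transition state, 0.37, is larger than that of C5-N8, 0.21. Put as progress, C5-N8 has covered 22% of the way to its product bond order at the transition state, and C4-C9 has covered 37% of the way to its product bond order. What of the bonds already present in the partners? The calculation finds an N8-C9 bond order of 1.60 and a C4-N6 bond order of 1.30. Does the change come in separate stages, and where between reactant and product does the saddle point lie? Along the path the bonds change in one stage, and the saddle point is early.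

Now the electrons, with one atom from each partner examined at both ends of the comparison. Partner A has C5 with a charge of -0.25 e at the reactant end of the path and C5 with a charge of -0.14 e at the transition state. Partner B has N8 with a charge of -0.27 e at the reactant end of the path and N8 with a charge of -0.33 e at the transition state.

Energies enter here, and they need a convention: unless the sentence names something else, read every energy as electronic energy at ωB97M-V/def2-TZVP on geometries from B3LYP-D3(BJ)/def2-SVP in the gas phase and every barrier as measured from the separated molecules. Which pair of frontier orbitals stands closest? The gap from the HOMO of partner A to the LUMO of partner B at B3LYP-D3(BJ)/def2-SVP, 5.0 eV, is smaller than the gap from the HOMO of partner B to the LUMO of partner A at B3LYP-D3(BJ)/def2-SVP, 5.6 eV. What does it cost to bend each partner into shape? The electronic distortion energy of partner A at B3LYP-D3(BJ)/def2-SVP in the gas phase, 8.3 kcal/mol, and that of partner B, 9.1 kcal/mol, are about the same. Against that cost stands an electronic interaction energy of -19.9 kcal/mol between the two distorted partners at the transition state at B3LYP-D3(BJ)/def2-SVP in the gas phase.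

How high is the step itself? The calculation gives a barrier of 1.8 kcal/mol above the separated molecules, in electronic energy at ωB97M-V/def2-TZVP//B3LYP-D3(BJ)/def2-SVP in the gas phase. And counted from the complex? The same saddle point carries a barrier of 9.2 kcal/mol above the complex of the two partners, in electronic energy at ωB97M-V/def2-TZVP//B3LYP-D3(BJ)/def2-SVP in the gas phase. Where does the step end? The ring closes with a -56.8 kcal/mol reaction energy between the separate, relaxed molecules of the two sides, in electronic energy at ωB97M-V/def2-TZVP//B3LYP-D3(BJ)/def2-SVP in the gas phase.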